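Start with the drawn ring: `c1ccc([C:4]2=[C:5](C3CCC3)[C:7](=[O:8])[C:1](=[O:3])[O:9]2)cc1>>[O+:3]#[C-:1].c1ccc([C:4](=[O:9])[C:5](C2CCC2)=[C:7]=[O:8])cc1`. What sits around the reacting atoms? The ring on the left has five atoms: C1, C7, C5, C4 and O9. C1 carries the doubly bonded O3, C7 carries the doubly bonded O8, and these two carbons are bonded to each other. O9 links C1 to C4. C4 bears the phenyl group, and C5, its double-bond partner in the ring, bears the cyclobutyl group.

Which bonds have to go? O9-C1 breaks and C1-C7 breaks, so C1 leaves the ring with O3 attached. Now read the right-hand side. O9-C4 rises to a double bond, C7-C5 rises to a double bond, C1-O3 rises to a triple bond, and C5-C4 drops to a single bond.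

As drawn, from left to right, this step is a loss of carbon monoxide from a furan-2,3-dione to an alpha-oxoketene.

The saddle point and the minima on both sides were optimised at B3LYP-D3(BJ)/def2-SVP, and every other level you meet here is a single point on those geometries. How high is the barrier? And how far does its number differ from level to level? Barriers are counted from the reactant at its lowest located minimum; unless something else is named they are given in electronic energy, in the gas phase, at B3LYP-D3(BJ)/def2-SVP.

Begin with the shifts, and take the level that changes the basis set alone. Going from B3LYP-D3(BJ)/def2-SVP to B3LYP-D3(BJ)/6-31G(d)//B3LYP-D3(BJ)/def2-SVP, in electronic energy in the gas phase, lowers the barrier, counted from the reactant at its lowest located minimum, by 1.8 kcal/mol. Next, keep that basis set and change the functional. Going from B3LYP-D3(BJ)/def2-SVP to M06-2X/6-31G(d)//B3LYP-D3(BJ)/def2-SVP, in electronic energy in the gas phase, raises the barrier, counted from the reactant at its lowest located minimum, by 1.1 kcal/mol. Now bring in a third functional, on the basis set of the geometry's own level. Going from B3LYP-D3(BJ)/def2-SVP to ωB97X-D/def2-SVP//B3LYP-D3(BJ)/def2-SVP, in electronic energy in the gas phase, raises the barrier, counted from the reactant at its lowest located minimum, by 4.4 kcal/mol. What happens when that third functional gets another basis set? Going from B3LYP-D3(BJ)/def2-SVP to ωB97X-D/def2-TZVP//B3LYP-D3(BJ)/def2-SVP, in electronic energy in the gas phase, moves the barrier, counted from the reactant at its lowest located minimum, by 0.4 kcal/mol, which counts as about the same.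

Where do the barriers themselves stand? With the saddle point and the minima on both sides kept as optimised at B3LYP-D3(BJ)/def2-SVP, the barrier in electronic energy above the reactant at its lowest located minimum in the gas phase comes to 34.2 kcal/mol at B3LYP-D3(BJ)/def2-SVP, 32.5 kcal/mol at B3LYP-D3(BJ)/6-31G(d), 35.4 kcal/mol at M06-2X/6-31G(d), 38.6 kcal/mol at ωB97X-D/def2-SVP and 34.7 kcal/mol at ωB97X-D/def2-TZVP.

Now the reaction energies. For the whole step from the ring to the alpha-oxoketene and carbon monoxide, the calculation reaches a 24.0 kcal/mol reaction energy in electronic energy between the separate, relaxed molecules of the two sides at B3LYP-D3(BJ)/def2-SVP in the gas phase. Beside that number stands a 23.8 kcal/mol reaction energy in electronic energy between the separate, relaxed molecules of the two sides at B3LYP-D3(BJ)/6-31G(d)//B3LYP-D3(BJ)/def2-SVP in the gas phase, and next comes a 21.8 kcal/mol reaction energy in electronic energy between the separate, relaxed molecules of the two sides at M06-2X/6-31G(d)//B3LYP-D3(BJ)/def2-SVP in the gas phase. The remaining two levels give a 25.3 kcal/mol reaction energy in electronic energy between the separate, relaxed molecules of the two sides at ωB97X-D/def2-SVP//B3LYP-D3(BJ)/def2-SVP in the gas phase and an 18.3 kcal/mol reaction energy in electronic energy between the separate, relaxed molecules of the two sides at ωB97X-D/def2-TZVP//B3LYP-D3(BJ)/def2-SVP in the gas phase.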